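In `CC(C)/[CH:8]=[S+:1]/[O-:7]`, C8 carries an isopropyl group and one hydrogen and is double-bonded to S1, which in turn bears O7. In `c1ccc(C[C:2]#[CH:6])nc1`, the alkyne carbon C2 carries a methylene link to a pyridine ring, at the ring carbon next to the nitrogen, while C6 is the terminal alkyne carbon with its hydrogen. The drawn product is `CC(C)[C@H:8]1[S:1][O:7][CH:6]=[C:2]1Cc1ccccn1`. Reading the two sides against each other, C8-C2 and O7-C6 are new bonds, C8-S1 drops to a single bond and C2-C6 drops to a double bond. The new ring holds five atoms: C8, S1, O7, C6 and C2. The step drawn here, read from left to right, is a 1,3-dipolar cycloaddition of a sulfine (a thiocarbonyl oxide) to an alkyne.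

The forecaster reasoned that the isopropyl group and the pyridylmethyl group would end up adjacent on the ring and raise the barrier somewhat. The forecaster judged the saturated spacer to leave the alkyne with little electronic activation from the pyridine ring. The alkyne should then act as a weak dipolarophile, and the sulfine should be a modest dipole. The forecaster expected a barrier typical of an unactivated cycloaddition, with a penalty from the adjacent groups. The forecaster expected a clearly downhill step from the gain of two new sigma bonds. It reasoned that the weak sulfur-oxygen and carbon-sulfur single bonds of the product and the closed ring would temper that gain.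

How high is the climb? The level is ωB97M-V/def2-TZVP//B3LYP-D3(BJ)/def2-SVP in the gas phase and the energies are given in electronic energy, unless something else is named; a barrier is counted from the separated molecules. The calculation finds a barrier of 21.2 kcal/mol in electronic energy above the separated molecules at ωB97M-V/def2-TZVP//B3LYP-D3(BJ)/def2-SVP in the gas phase. The blind forecast of 20.0 kcal/mol for the barrier in electronic energy above the separated molecules at ωB97M-V/def2-TZVP//B3LYP-D3(BJ)/def2-SVP in the gas phase was 1.2 kcal/mol too low, which counts as a hit.

The same saddle point can be reached from a second starting point. Counted that way, the step has a barrier of 27.6 kcal/mol in electronic energy above the complex of the two partners at ωB97M-V/def2-TZVP//B3LYP-D3(BJ)/def2-SVP in the gas phase. Counted from the complex of the two partners the barrier in electronic energy at B3LYP-D3(BJ)/def2-SVP in the gas phase is 9.6 kcal/mol higher than counted from the separated molecules. Keep basis-set superposition in mind: with a double-zeta basis, partners that sit close use each other's basis functions, so the complex and the saddle point both come out a few kcal/mol too low relative to the separated molecules.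

The next question concerns the level of theory, on unchanged geometries. On the geometries optimised at B3LYP-D3(BJ)/def2-SVP, the saddle point's and those of the minima on both sides, the barrier in electronic energy above the separated molecules in the gas phase comes to 9.8 kcal/mol at B3LYP-D3(BJ)/def2-SVP, 18.9 kcal/mol at B3LYP-D3(BJ)/def2-TZVP, 23.6 kcal/mol at ωB97X-D/def2-TZVP and 21.2 kcal/mol at ωB97M-V/def2-TZVP. Taken singly, in electronic energy in the gas phase, the change from B3LYP-D3(BJ)/def2-SVP to B3LYP-D3(BJ)/def2-TZVP//B3LYP-D3(BJ)/def2-SVP raises the barrier, counted from the separated molecules, by 9.1 kcal/mol. Likewise, in electronic energy in the gas phase, the change from B3LYP-D3(BJ)/def2-SVP to ωB97X-D/def2-TZVP//B3LYP-D3(BJ)/def2-SVP raises the barrier, counted from the separated molecules, by 13.8 kcal/mol.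

Where does the step lead? The two sides differ by a reaction energy in electronic energy between the separate, relaxed molecules of the two sides at ωB97M-V/def2-TZVP//B3LYP-D3(BJ)/def2-SVP in the gas phase that comes to -53.2 kcal/mol. On the energy of the whole step, the blind forecast of -40.0 kcal/mol for the reaction energy in electronic energy between the separate, relaxed molecules of the two sides at ωB97M-V/def2-TZVP//B3LYP-D3(BJ)/def2-SVP in the gas phase was 13.2 kcal/mol too high. The path itself has a reaction energy in electronic energy between the minima at the two ends of the path at ωB97M-V/def2-TZVP//B3LYP-D3(BJ)/def2-SVP in the gas phase that comes to -45.8 kcal/mol. The geometries' own level gives a reaction energy in electronic energy between the minima at the two ends of the path at B3LYP-D3(BJ)/def2-SVP in the gas phase that comes to -57.0 kcal/mol.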